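`Clc1ccccc1[C@H:8]([CH:9]=[CH2:4])[S:7][C:1]#[N:3]`

Take a look at the drawing with me. C8 is the atom to start from: it carries a hydrogen, the sulfur S7, a vinyl group made of C9 and C4, and an aryl ring with a chlorine on the carbon next to its link to C8. S7 is joined to C1, and C1 is the carbon of the cyano group, with N3 at its end. At the other end of the allyl unit you find C4, a bare methylene.

Here is the step as drawn: `Clc1ccccc1[C@H:8]([CH:9]=[CH2:4])[S:7][C:1]#[N:3]>>Clc1ccccc1/[CH:8]=[CH:9]/[CH2:4][N:3]=[C:1]=[S:7]`. Read it from left to right and you see that N3-C4 forms and S7-C8 breaks. You can also see that C1-S7 rises to a double bond, that C8-C9 rises to a double bond, that C1-N3 drops from a triple to a double bond, and that C9-C4 drops to a single bond. As drawn, from left to right, this step is a [3,3]-sigmatropic rearrangement of an allylic cyanate or thiocyanate to an isocyanate or isothiocyanate.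

What should you expect from the structures alone? The forecaster expected a single transition state and no intermediate on a path in one stage. The forecaster reasoned that the aryl ring on C8 would assist the cleavage of S7-C8. The forecaster judged that the barrier would be that of a thermally accessible rearrangement. The forecaster thought the sulfur-carbon bond weak, and it expected S7-C8 to stretch before N3-C4 had developed much. The forecaster assumed a product lower in energy, and it concluded that the transition state would be early.

Now turn to the calculation and follow the path from the reactant end. Here the level is B3LYP-D3(BJ)/def2-SVP in the gas phase, energies are told in electronic energy and a barrier is measured from the minimum at the reactant end of the path, save where something else is named. The bond orders are of Wiberg's kind, in the IAO basis. Keep your eye on the two drawn changes, and you can read the path from them. Watch N3-C4 and S7-C8: 3% of the way along the stretch of the path in which the bonds change, the electronic energy at B3LYP-D3(BJ)/def2-SVP in the gas phase lies 4.3 kcal/mol above the minimum at the reactant end of the path; N3-C4 measures 2.94 Å (bond order 0.02), S7-C8 measures 2.03 Å (0.78).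

Where does the transition state lie? The transition state comes at 50% of the stretch of the path in which the bonds change. Now look again at S7-C8 and N3-C4: 50% of the way along the stretch of the path in which the bonds change, the electronic energy at B3LYP-D3(BJ)/def2-SVP in the gas phase lies 12.0 kcal/mol above the minimum at the reactant end of the path; N3-C4 measures 2.25 Å (bond order 0.24), S7-C8 measures 2.68 Å (0.28). The point at 50% of that stretch is not the path's end: its energy stands 27.8 kcal/mol above the minimum at the product end of the path. The step has a reaction energy of -15.8 kcal/mol in electronic energy between the minima at the two ends of the path at B3LYP-D3(BJ)/def2-SVP in the gas phase.

How high is the climb? The calculation gives a 22.5 kcal/mol barrier in electronic energy above the minimum at the reactant end of the path at ωB97M-V/def2-TZVP//B3LYP-D3(BJ)/def2-SVP in the gas phase. Next to it stands a 12.0 kcal/mol barrier in electronic energy above the minimum at the reactant end of the path at B3LYP-D3(BJ)/def2-SVP in the gas phase. The blind forecast of 24.0 kcal/mol for the barrier in electronic energy above the minimum at the reactant end of the path at B3LYP-D3(BJ)/def2-SVP in the gas phase turned out 12.0 kcal/mol too high.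

Do S7-C8 and N3-C4 change together or one after the other? The blind forecast that S7-C8 would change before N3-C4 along the path holds: along the path S7-C8 changes before N3-C4. S7-C8 has made half of its change by 33% of the stretch of the path in which the bonds change, and N3-C4 has made half of its change by 65% of that stretch. As for the place of the saddle point on the way, the blind forecast that the transition state would be early does not hold: judged by how far the bond changes have come at the transition state, 46% on average (under 40% early, over 60% late), the transition state is central; the per cent of the stretch says where it lies on the way, which is another measure. The blind forecast that the path would run in one stage holds: along the path the bonds change in one stage. On the same geometries the more reliable ωB97M-V/def2-TZVP gives this step a reaction energy of -7.2 kcal/mol.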